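The forecaster thought at once of a dipole closing onto an alkene in a single event. I follow that thought, but I read the drawing for myself before I go on.

One molecule is `CC(=O)C=[N+]=[N-]`, the other is `C=C(C)COC`. The whole step is `CC(=O)[CH:3]=[N+:1]=[N-:7].COC[C:2](C)=[CH2:4]>>COC[C@:2]1(C)[C@@H:3](C(C)=O)[N:1]=[N:7][CH2:4]1`. To fix names, partner A is `CC(=O)[CH:3]=[N+:1]=[N-:7]`, which bears N1, C3 and N7, and partner B is `[CH2:4]=[C:2](C)COC`, which bears C2 and C4. In the dipole chain, C3 carries the acetyl group and a hydrogen. N1 sits in the middle. N7 is the free end. In the alkene, C2 carries a methyl group and a methoxymethyl group. C4 is the methylene end. Two bonds form. C3-C2 forms, and N7-C4 forms. The product is a ring of five atoms. I commit to that much.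

Now the forecaster's reasoning on the lengths. The forecaster reasoned that the acetyl group pulls electron density from C3 and leaves N7 as the electrophilic end. It thought of C4 as the nucleophilic end of the alkene. The contact between N7 and C4 was therefore expected to be the tighter one at the saddle point. The forecaster argued that C3-C2 joins two substituted carbons, and that C2 is on its way to being quaternary. That distance should therefore stay the longer of the two.

Then its reasoning on the barrier. The forecaster assumed that the acetyl group takes away from the nucleophilic reactivity of the dipole. It reasoned that the quaternary centre would resist close approach. The climb should then come out above that of a simple diazoalkane with a plain alkene.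

Then the look of the saddle point. The forecaster judged from its own guessed distances that the transition state would be neither early nor late. Its guess was central.

That is the forecast. I turn to the geometry. The reacting atoms form a ring of five atoms at the transition state, with the acetyl carbonyl group s-trans to the reacting C3-N1 double bond. I take the carbon-carbon contact to begin with. The optimised saddle point has a C3-C2 distance of 2.27 Å at the transition state, against a C3-C2 distance of 1.55 Å at the product end of the path. The blind forecast of 2.40 Å for C3-C2 at the transition state was 0.13 Å too long, which counts as a hit. Next the contact between nitrogen and carbon. Here the structure shows an N7-C4 distance of 2.14 Å, and the path ends with an N7-C4 distance of 1.48 Å at the product end of the path. For this second distance, the blind forecast of 2.25 Å for N7-C4 at the transition state was 0.11 Å too long, which counts as a hit.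

Now I need an energy, and a convention for it. Throughout, the level is ωB97M-V/def2-TZVP//B3LYP-D3(BJ)/def2-SVP in the gas phase and the energies are given in electronic energy, unless something else is named; a barrier is counted from the separated molecules. I want to see what the climb is made of. Bending the dipole into shape costs an electronic distortion energy of partner A of 26.0 kcal/mol at B3LYP-D3(BJ)/def2-SVP in the gas phase. The alkene pays an electronic distortion energy of partner B of 10.8 kcal/mol at B3LYP-D3(BJ)/def2-SVP in the gas phase. Against these stands an electronic interaction energy of -20.2 kcal/mol between the two distorted partners at the transition state at B3LYP-D3(BJ)/def2-SVP in the gas phase. On the geometry level the calculation has a barrier of 16.5 kcal/mol in electronic energy above the separated molecules at B3LYP-D3(BJ)/def2-SVP in the gas phase. The single point on that geometry yields a barrier of 21.2 kcal/mol in electronic energy above the separated molecules at ωB97M-V/def2-TZVP//B3LYP-D3(BJ)/def2-SVP in the gas phase. On the height of the climb, the blind forecast of 19.0 kcal/mol for the barrier in electronic energy above the separated molecules at ωB97M-V/def2-TZVP//B3LYP-D3(BJ)/def2-SVP in the gas phase was 2.2 kcal/mol too low. Beyond the saddle point lies the product, with a reaction energy of -32.6 kcal/mol in electronic energy between the separate, relaxed molecules of the two sides at ωB97M-V/def2-TZVP//B3LYP-D3(BJ)/def2-SVP in the gas phase.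

One question is left. How far have the bonds come at the top? A word on terms: by bond order is meant the Wiberg bond order in the IAO basis, by charge the IAO charge, at B3LYP-D3(BJ)/def2-SVP. At the saddle point I find C3-C2 with a bond order of 0.34 at the transition state and N7-C4 with a bond order of 0.39. In shares of the whole change, C3-C2 has made 36% of its change in bond order, and N7-C4 has made 39% of its change in bond order. The alkene bond is still there as C2-C4 with a bond order of 1.49. The computed path adds that along the path N7-C4 and C3-C2 change together. On average the two forming bonds stand at 37% of their change in bond order at the transition state. As to where the saddle point lies along the way, the blind forecast that the transition state would be central does not hold: this is an early transition state.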